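`Br[c:9]1o[cH:6][cH:5][cH:7]1.CO/[CH:3]=[CH:2]/C#N`

What does swapping the bromine on C9 of the furan for a methoxy group do to this cycloaddition?

Let us read the drawings together. The two furans are `Br[c:9]1[cH:7][cH:5][cH:6]o1` and `CO[c:9]1[cH:7][cH:5][cH:6]o1`, and both meet the same partner, `CO/[CH:3]=[CH:2]/C#N`. Both C9 and C6 are bonded to the ring oxygen; C9 carries the group that varies, and C6 carries a hydrogen. In the partner, C3 carries that molecule's own methoxy group, and C2 carries the cyano group. Two bonds form, C9-C2 and C6-C3, and at the transition state the reacting atoms make a ring of six atoms, endo in both members. The one change sits on C9, an atom that gains a bond.

Here is what a forecaster working from the structures alone expected. The forecaster reasoned that the methoxy oxygen would pass electron density into the furan ring and gather orbital weight on C6, to the benefit of its match with C3. The bromo group should be a weaker donor and should withdraw inductively, and the forecaster thought the furan would stay close to the parent in reactivity. The forecaster concluded that the methoxy member would have the lower barrier, and it guessed a definite size for the gap.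

Energies are given in electronic energy at ωB97M-V/def2-TZVP//B3LYP-D3(BJ)/def2-SVP in the gas phase, unless something else is named, and a barrier is counted from the separated molecules. On the order of the two members, the blind forecast that the methoxy member would have the lower barrier holds: the barrier in electronic energy above the separated molecules at ωB97M-V/def2-TZVP//B3LYP-D3(BJ)/def2-SVP in the gas phase for the methoxy member, 23.6 kcal/mol, is lower than that for the bromo member, 26.5 kcal/mol. In the calculation, the barrier in electronic energy above the separated molecules at ωB97M-V/def2-TZVP//B3LYP-D3(BJ)/def2-SVP in the gas phase of the bromo member lies 2.9 kcal/mol above that of the methoxy member. The blind forecast of 4.0 kcal/mol for the gap by which the methoxy member would lie below the other, both barriers taken in electronic energy above the separated molecules at ωB97M-V/def2-TZVP//B3LYP-D3(BJ)/def2-SVP in the gas phase, came out 1.1 kcal/mol too large, which counts as a hit.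

Now let us look inside each transition state, one bond at a time. The charges are IAO charges and the bond orders are of Wiberg's kind, in the IAO basis, at B3LYP-D3(BJ)/def2-SVP. The bond to ask about now is C9-C2, which closes on the carbon carrying the varied group. The other new bond is C6-C3. At the transition state of the methoxy member, C9-C2 is less advanced than C6-C3.

How evenly do the two bonds change in each member? The synchronicity at the transition state of the methoxy member, 0.67, is smaller than that at the transition state of the bromo member, 0.83. And what of their mean progress, and of the atoms C6 and C3? The two members are about the same in the mean share of their change in bond order that the two forming bonds have made, the charge on C6 and the charge on C3, all at the transition state. Where on the path does each transition state stand? The transition state is central in both members. Where does each step end? The reaction energy in electronic energy between the separate, relaxed molecules of the two sides at ωB97M-V/def2-TZVP//B3LYP-D3(BJ)/def2-SVP in the gas phase for the methoxy member, -11.7 kcal/mol, is lower than that for the bromo member, -10.2 kcal/mol.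

That leaves the two atoms of the bond C9-C2. At the atom that carries the varied group, the charge on C9 at the transition state of the bromo member, 0.12 e, is more negative than that at the transition state of the methoxy member, 0.41 e. At C2, the carbon with the cyano group, the charge on C2 at the transition state of the bromo member, -0.27 e, is more positive than that at the transition state of the methoxy member, -0.33 e.

Does the charge on C2 go along with the barrier here?

In this pair the lower barrier in electronic energy above the separated molecules at ωB97M-V/def2-TZVP//B3LYP-D3(BJ)/def2-SVP in the gas phase goes with the more negative charge on C2 at the transition state.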